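Question: which bonds does the step `Clc1ccc([C:4]#[N+:1][S-:7])cc1.C1CC1[C:3]#[CH:6]>>Clc1ccc(-[c:4]2[n:1][s:7][c:3](C3CC3)[cH:6]2)cc1` make and break, and what stands on each of its two sides?

The step drawn here, read from left to right, is a 1,3-dipolar cycloaddition of a nitrile sulfide to an alkyne.

Answer: C4-C6 and S7-C3 are the two bonds to be made. C4-C6 joins the nitrile carbon to the alkyne carbon that bears hydrogen, and S7-C3 joins the sulfur to the alkyne carbon that bears the cyclopropyl ring. The drawing shows no bond that breaks outright. C4-N1 is a triple bond in the nitrile sulfide and a double bond in the product, once the ring of the product is written with alternating bonds. C6-C3 is a triple bond in the alkyne and, written the same way, a double bond in the product.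

Two molecules stand on the reactant side. The nitrile sulfide is a chain of C4, N1 and S7, with a formal positive charge on N1 and a formal negative charge on S7, and C4 carries a para-chlorophenyl ring. The alkyne is a terminal one, with its triple bond at the end of the molecule and a cyclopropyl ring as its only substituent. One molecule stands on the product side: an isothiazole, whose five-membered ring is made up of C4, N1, S7, C3 and C6. This product is drawn with formal charges on none of its atoms.

Energies, geometries and harmonic frequencies alike come from B3LYP-D3(BJ)/def2-SVP, gas phase; the class is one in which two molecules become one; for both reaction energies the reactant side's energy is taken off the product side's: a difference between the separate, relaxed molecules of the two sides.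

The electronic reaction energy of this step, -80.7 kcal/mol, becomes -76.5 kcal/mol with zero-point energy: the correction amounts to +4.2 kcal/mol.

The correction is a change in zero-point energy, the energy that every vibration keeps even at absolute zero: one molecule made from two has more vibrations than the two had together.

Across all classes, over 22,029 computed steps in which two molecules become one (none larger than 28 non-hydrogen atoms), the corrections have their median at +4.5 kcal/mol; +3.4 kcal/mol to +5.6 kcal/mol holds four in five; so a step of no known class is estimated by its electronic reaction energy plus 4.5 kcal/mol, with 1.1 kcal/mol as the margin. That count is mostly of cycloadditions, though, and a whole class of any kind can lie outside its margin.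

The 396 steps counted for this class have their median correction at +4.1 kcal/mol, and four in five of the corrections lie between +3.6 kcal/mol and +4.8 kcal/mol; the step told here stands inside that range.

To estimate the reaction energy with zero-point energy of a further step of this class, add 4.1 kcal/mol to its electronic reaction energy and allow 0.7 kcal/mol (how far that range reaches from its median); neither margin says how accurate a reaction energy is at this level: each measures the spread of the correction.

For this step the coarser estimate is -76.2 kcal/mol, the computed value -76.5 kcal/mol: 0.3 kcal/mol away, inside the coarser rule's margin of 1.1 kcal/mol.

The class's rule yields -80.7 kcal/mol plus 4.1 kcal/mol, that is -76.6 kcal/mol, and leaves 0.1 kcal/mol to the computed -76.5 kcal/mol: inside the class's margin of 0.7 kcal/mol; here the class's rule comes nearer.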